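`[N+:6](#[C-:2])[CH:1]=[C:4]=[CH2:7]`

Look at the ring of five atoms in which everything changes: C1, C4, C7, C2 and N6. In the reactant `[N+:6](#[C-:2])[CH:1]=[C:4]=[CH2:7]` four of the five links of that ring are bonds. N6 is bonded to C1 and to C2, C1 is bonded to C4, and C4 is bonded to C7. What is missing? The link between C7 and C2. In the product `[N:6]#[C:2][CH2:7][C:4]#[CH:1]` that link is a bond, and the link between C1 and N6 is gone.

Read the groups off the drawing. C2 is the terminal carbon of the isocyanide group; it carries the formal negative charge, and N6 carries the formal positive one. C1, C4 and C7 are the three carbons of an allene, with C7 as its methylene end. In the product C2 and N6 make up a cyano group bonded to C7, and both formal charges have gone.

So what has to happen between the two drawings? C1-N6 breaks. C7-C2 forms. C4-C7 drops to a single bond, and the drawn double bond from C1 to C4 is a triple bond in the product.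

Two questions are open. How long are the two critical links at the saddle point? And which of them has changed by the greater share?

On the geometry, the calculation gives 2.14 Å for C1-N6 and 2.36 Å for C7-C2 at the transition state. To judge those lengths you need the bonded values, and they are C1-N6 at 1.38 Å in the reactant as the data set optimised it and C7-C2 at 1.47 Å in the product as the data set optimised it.

For the shares you need a definition: by bond order is meant the Wiberg bond order in the IAO basis, by charge the IAO charge, at B3LYP-D3(BJ)/def2-SVP on the data set's geometries. The calculation then gives a bond order of 0.28 for C1-N6 at the transition state and a bond order of 0.27 for C7-C2. Expressed as shares, C1-N6 has made 74% of its change in bond order, and C7-C2 has made 26% of its change in bond order. The comparison is plain: at the transition state, C1-N6 is further along than C7-C2. And where does the saddle point stand between the two sides? By the calculation, the two forming and breaking bonds have made 50% of their change in bond order on average at the transition state, and the saddle point is central.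

What about the carbon skeleton? There the calculation gives a bond order of 2.19 for C1-C4 at the transition state and a bond order of 1.54 for C4-C7.

Where does the charge sit on the migrating group? For nitrogen the calculation gives a charge of -0.10 e on N6 in the reactant as the data set optimised it and a charge of -0.34 e on N6 at the transition state.

Now you can ask how high the barrier is, and a convention comes with the answer: energies are given in electronic energy at B97-D3/def2-mSVP in the gas phase, unless something else is named, and a barrier is counted from the reactant as the data set optimised it. The data set of Grambow, Pattanaik and Green reports no path followed down from this saddle point; it checked that the motion of the imaginary mode fits the bonds that change; the energies at B97-D3/def2-mSVP are the set's, and the bond orders, the charges and any energy named at B3LYP-D3(BJ)/def2-SVP are ours, on the set's geometries. The data set lists this step in the opposite direction: the side told here as the reactant is the one that it lists as the product, and the barrier told here is counted from the data set's own energies of the saddle point and of that side. With that said, the calculation gives a barrier in electronic energy at B97-D3/def2-mSVP in the gas phase (above the reactant as the data set optimised it) that comes to 80.2 kcal/mol. How do the two sides compare? The calculation gives a reaction energy in electronic energy at B97-D3/def2-mSVP in the gas phase (between the two sides as the data set optimised them) that comes to -12.4 kcal/mol. And the way back? For it the calculation gives a reverse barrier of 92.6 kcal/mol in electronic energy at B97-D3/def2-mSVP in the gas phase (above the product as the data set optimised it).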